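The case begins with the structures alone: `C[C:9](OCCNC(=O)c1ccccc1)[c:7]1ccccc1.COC(=O)[CH:5]=[CH2:4]>>COC(=O)[CH:5][CH2:4][C@@:9](C)(OCCNC(=O)c1ccccc1)[c:7]1ccccc1`. The forecaster judged the radical at C9 to be strongly stabilised. Its spin was expected to delocalise into the phenyl ring, and the oxygen lone pair should donate into the radical centre. What happens here is an addition of a carbon radical to an alkene that carries an acceptor group.

The forecaster reasoned that C9 would give up this delocalisation as it pyramidalised. The methyl, phenyl and alkoxy groups on the attacking carbon were expected to add a further cost. These factors should raise the barrier compared with a simple alkyl radical, and they should also reduce the exothermicity. The forecaster expected a downhill step all the same, since a carbon-carbon sigma bond would form at the expense of a pi bond.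

Against this, the forecaster argued that the oxygen and the aryl ring would make the radical quite electron-rich and that the acrylate would be electron-poor. Polar charge transfer in the transition state should then give useful stabilisation, and attack at the unsubstituted methylene end should minimise the cost of approach. The forecaster assumed that the two partners would be bound to one another before reaction. It reasoned that some of this binding would be lost at the saddle point, and that this loss should add to the barrier. A moderately exothermic step and a stabilised radical should place the transition state fairly early, the forecaster argued, but the second reason is mistaken, since stabilising the attacking radical favours a later transition state. The groups on C9 were also expected to favour a relatively long forming bond.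

Geometries and energies are those of a neural network potential named OrbMol v2. The scale is gas-phase electronic energy, from the complex of both partners.

The first question is how high the climb to the transition state is. The calculation arrives at a barrier that comes to 11.7 kcal/mol. The blind forecast of 12.0 kcal/mol for the barrier came out 0.3 kcal/mol too high. For the energy of the whole step, the computed result is a reaction energy that comes to -6.7 kcal/mol between the minima at either end. The barrier is counted from one conformer and arrangement of the partners, and a lower one may exist.

The geometries come next. C4-C5 is the alkene bond of the methyl acrylate, and it becomes single in the product. The optimised structures show C4-C5 at 1.32 Å at the reactant end, a C4-C5 distance of 1.37 Å at the saddle point and a C4-C5 distance of 1.48 Å at the product end. C9-C7 joins the radical carbon to the phenyl ring. For this link the structures show C9-C7 at 1.42 Å in the path's first minimum, a C9-C7 distance of 1.47 Å at the transition state and a C9-C7 distance of 1.53 Å at the end of the path. C9-C4 is the new bond. The computed geometries give C9-C4 measuring 1.57 Å at the path's product end and a C9-C4 distance of 2.16 Å in the transition structure. The forecast of 2.30 Å for C9-C4 turned out 0.14 Å too long. The potential stands in for ωB97M-V in def2-TZVPD. A hydrogen bond that is not drawn joins a hydrogen on nitrogen of the substrate to a carbonyl oxygen of the methyl acrylate at the start.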